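`CS/[CH:8]=[CH:9]/[C:4](C)=[CH2:1].N#C[C:6]#[CH:2]`

The bonds to be made are C1-C6 and C8-C2, in the reaction drawn as `CS/[CH:8]=[CH:9]/[C:4](C)=[CH2:1].N#C[C:6]#[CH:2]>>CS[C@H:8]1[CH:9]=[C:4](C)[CH2:1][C:6](C#N)=[CH:2]1`. The step drawn here, read from left to right, is a Diels-Alder reaction with an alkyne as the dienophile.

The diene is an open chain of four carbon atoms, C1, C4, C9 and C8, with the double bonds C1-C4 and C9-C8 joined through the single bond C4-C9. C1 is an unsubstituted methylene end. C4 carries a methyl group, C9 carries one hydrogen, and C8, at the other end of the chain, carries one hydrogen and a methylthio group attached through sulfur. The alkyne brings two reacting atoms, C6 and C2, joined by a triple bond. C6 carries a cyano group, and C2 is the terminal carbon with its one hydrogen. The labels pair the ends of the two molecules: the methylene end C1 bonds to C6, which bears the cyano group, and C8, which bears the sulfur, bonds to the terminal carbon C2. Beside the two new bonds, four bonds change order. C1-C4 drops to a single bond, C9-C8 drops to a single bond, C4-C9 rises to a double bond, and C6-C2 drops to a double bond. At the saddle point the reacting atoms form a ring of six atoms. The product holds a new six-membered carbocycle with the double bonds C4-C9 and C6-C2, separated by the saturated ring atoms C1 and C8. C1 is now a ring methylene, C6 is an alkene carbon bearing the cyano group, and C8 is a stereocentre bearing hydrogen and the methylthio group, drawn as one enantiomer.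

Counted from the separated molecules: electronic energies, gas phase, geometries from B3LYP-D3(BJ)/def2-SVP throughout. The barrier of this step: 21.6 kcal/mol at B3LYP/def2-SVP; 12.8 kcal/mol at B3LYP-D3(BJ)/def2-SVP; the move, -8.8 kcal/mol. Its class, 78 steps computed alike, has a median of -8.5 kcal/mol for that change, with eight of ten from -9.8 kcal/mol to -7.3 kcal/mol: this step lies inside that span. A next step of this class computed alike: its barrier at B3LYP/def2-SVP plus the class's median, give or take 1.3 kcal/mol, is what to expect at B3LYP-D3(BJ)/def2-SVP: it held in eight of ten or more of these steps. This step's own sum, 13.1 kcal/mol, misses its barrier at B3LYP-D3(BJ)/def2-SVP by 0.3 kcal/mol: within the allowance.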